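`C=[C:4]1[O:7][C:6](=O)[C@:8]1(C)c1ccccn1>>C=[C:4]=[O:7].C[C:8](c1ccccn1)=[C:6]=O`

`C=[C:4]1[O:7][C:6](=O)[C@@:8]1(C)COC(C)=O>>C=[C:4]=[O:7].CC(=O)OC[C:8](C)=[C:6]=O`

As drawn, from left to right, either reaction is a [2+2] cycloreversion of a 4-alkylidene beta-lactone to two ketenes.

The single change between the two structures lies on C8: the 2-pyridyl member carries there a pyridine ring, joined through the ring carbon next to the ring nitrogen, and the acetoxymethyl member carries a methylene group bearing the oxygen of an acetate ester. Everything else in the drawing is common to the two reactants. Each is a four-membered lactone with the ring atoms C4, O7, C6 and C8. C4 bears an exocyclic methylene group, O7 is the ring oxygen linking C4 to C6, C6 is the lactone carbonyl carbon, and C8 is a quaternary stereocentre bearing a methyl group and the varied group. In either reaction, C8-C4 breaks and C6-O7 breaks, while C8-C6 rises to a double bond and O7-C4 rises to a double bond. The varied group therefore sits directly on a reacting atom, one that loses a ring bond. One product, the same in both reactions, is the parent ketene, built from C4, O7 and the methylene carbon. The other product is a ketene in which C6 keeps its oxygen and C8 keeps its methyl group and the varied group.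

The geometries come from B3LYP-D3(BJ)/def2-SVP for both levels; all barriers here are electronic energies in the gas phase; both members' barriers are counted from the reactant at its lowest located minimum; no lower barrier is named where the two lie within 1.0 kcal/mol.

At M06-2X/def2-TZVP the barrier is 49.1 kcal/mol for the 2-pyridyl member and 45.3 kcal/mol for the acetoxymethyl member: the two lie 3.8 kcal/mol apart, and the acetoxymethyl member has the lower barrier.

The 2-pyridyl member's barrier stands at 50.2 kcal/mol and the acetoxymethyl member's at 46.4 kcal/mol at ωB97M-V/def2-TZVP; the acetoxymethyl member's is the lower by 3.8 kcal/mol.

From M06-2X/def2-TZVP to ωB97M-V/def2-TZVP the 2-pyridyl member's barrier moves by +1.1 kcal/mol and the acetoxymethyl member's by +1.1 kcal/mol; the gap, the acetoxymethyl member's barrier less the 2-pyridyl member's, stays at -3.8 kcal/mol: no move, to the tenth.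

Across 39 counted pairs of 40 reactions in this class, 0.5 kcal/mol is the median size of a barrier's move and 0.2 kcal/mol that of a gap's; eight of ten gaps move by 0.4 kcal/mol or less; where the gap is called at M06-2X/def2-TZVP, in 26 pairs, the order holds at ωB97M-V/def2-TZVP in 23, turns in none and is too close to call in 3; this pair is one of those counted.

Where a further pair of the class comes in, what the gap is at M06-2X/def2-TZVP serves as the estimate at ωB97M-V/def2-TZVP, and 0.4 kcal/mol is what eight of ten keep within; the barriers themselves move at least twice as far: 0.5 kcal/mol in the median against 0.2 kcal/mol; these numbers are on the change of level alone, not on how true either level is.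

This pair's own move of the gap, 0.0 kcal/mol, lies within the 0.4 kcal/mol of eight in ten; the pair's order holds: the acetoxymethyl member has the lower barrier at M06-2X/def2-TZVP and at ωB97M-V/def2-TZVP.

How often such an estimate holds was counted on some computed cases of the class; for further cases it may hold less often.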